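`COC(OC)[C:9](=[CH2:8])[CH2:6][O:3][C:2](C)=[S:5]`

The bonds to find are S5-C8, to be made, and O3-C6, to be broken, and you find them in this reaction: `COC(OC)[C:9](=[CH2:8])[CH2:6][O:3][C:2](C)=[S:5]>>COC(OC)[C:9]([CH2:8][S:5][C:2](C)=[O:3])=[CH2:6]`. As drawn, from left to right, this step is a [3,3] rearrangement of an O-allylic thiono compound to the S-allylic thiolo compound, drawn as one step. What is the molecule on the left? C2 carries a methyl group, a double bond to S5 and a single bond to O3. O3 is bonded to the methylene carbon C6, and C6 to C9. C9 is double-bonded to the methylene end C8, and it also carries a carbon with one hydrogen and two methoxy groups. And the molecule on the right? S5 is bonded to C8, and C2 has its double bond to O3. What does that ask of the other bonds? C2-O3 rises to a double bond and S5-C2 drops to a single bond. In the same step C6-C9 rises to a double bond and C9-C8 drops to a single bond, and C6 is now the methylene end. What shape do the reacting atoms take at the saddle point? They form a ring of six atoms, a chair. Every barrier is taken from the reactant at its lowest located minimum; the level is B3LYP-D3(BJ)/def2-SVP throughout, and the kind of energy is electronic; the geometries are those optimised in the gas phase, and a solvent model enters by single-point energies on them. In the gas phase this step's barrier is 28.2 kcal/mol; in a conductor-like polarizable continuum model of acetonitrile it is 26.5 kcal/mol; that makes a shift of -1.7 kcal/mol. Among the steps counted for the class, 367 in all, the median of the shifts is -1.6 kcal/mol, and -2.5 kcal/mol to -0.5 kcal/mol is the span of eight in ten; this step belongs to those counted and lies within that span. Where a further step of this class comes in, take 1.6 kcal/mol off the value in the gas phase, and the result estimates that step's barrier in the conductor-like model of acetonitrile; the margin on that is 1.1 kcal/mol, the span's greatest distance from the median; what the margin covers is the shift's spread among the counted steps, not a model's error; the margin of this class is larger than half of its median shift (1.1 kcal/mol against 1.6 kcal/mol): in eight of ten counted steps the barrier shifts the same way, by -2.5 kcal/mol at one end and -0.5 kcal/mol at the other. Worked through for this step, 28.2 kcal/mol less 1.6 kcal/mol equals 26.6 kcal/mol; the barrier computed in the conductor-like model of acetonitrile is 26.5 kcal/mol, a distance of 0.1 kcal/mol, inside the margin; with nothing taken off the gap would be 1.7 kcal/mol.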